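Question: for the addition of `[H]/[N:4]=[C:3](\C)[NH2:9]` to `C[C:5]1=[CH:8]C1`, how high is the barrier at each level applied to the same set of optimised structures, and how does each number stand against the level that gave those structures?

At the saddle point the reacting atoms form a ring of six: N4, C3, N9, H9, C8 and C5. The ring can be read off the labelled reaction `[H]/[N:4]=[C:3](\C)[NH2:9].C[C:5]1=[CH:8]C1>>[H]/[N:9]=[C:3](\C)[NH:4][C:5]1(C)C[CH2:8]1`. In the amidine `[H]/[N:4]=[C:3](\C)[NH2:9]`, C3 carries a methyl group, the imine nitrogen N4 and the amino nitrogen N9, and N9 holds H9. In the cyclopropene `C[C:5]1=[CH:8]C1`, C5 bears a methyl group and is doubly bonded to C8. Two bonds are made: C5-N4 forms and C8-H9 forms. One bond is given up: N9-H9 breaks. In the drawn structures C5-C8 drops to a single bond, C3-N4 drops to a single bond and C3-N9 rises to a double bond. The product `[H]/N=C(\C)NC1(C)CC1` thus keeps its three-membered carbon ring, now saturated, and the amidine unit has exchanged the roles of its two nitrogens.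

The structures tell which bonds change, and they leave the height of the climb open. How high is the barrier, and what does each other level make of it? One convention comes before any energy: what follows is electronic energy at B3LYP-D3(BJ)/def2-SVP in the gas phase wherever nothing else is named, with each barrier counted from the separated molecules.

With the saddle point and the minima on both sides optimised there, the calculation gives a barrier of 11.3 kcal/mol in electronic energy above the separated molecules at B3LYP-D3(BJ)/def2-SVP in the gas phase. The other three levels are single points on those structures. The calculation gives a barrier of 17.5 kcal/mol in electronic energy above the separated molecules at B3LYP/def2-SVP//B3LYP-D3(BJ)/def2-SVP in the gas phase. Next comes a barrier of 19.4 kcal/mol in electronic energy above the separated molecules at M06-2X/def2-TZVP//B3LYP-D3(BJ)/def2-SVP in the gas phase. The third single point gives a barrier of 18.5 kcal/mol in electronic energy above the separated molecules at ωB97M-V/def2-TZVP//B3LYP-D3(BJ)/def2-SVP in the gas phase.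

Now the shifts against the level of the geometries, in the same order. According to the calculation, in electronic energy in the gas phase, the change from B3LYP-D3(BJ)/def2-SVP to B3LYP/def2-SVP//B3LYP-D3(BJ)/def2-SVP raises the barrier, counted from the separated molecules, by 6.1 kcal/mol. For the next level, in electronic energy in the gas phase, the change from B3LYP-D3(BJ)/def2-SVP to M06-2X/def2-TZVP//B3LYP-D3(BJ)/def2-SVP raises the barrier, counted from the separated molecules, by 8.0 kcal/mol. For the third, in electronic energy in the gas phase, the change from B3LYP-D3(BJ)/def2-SVP to ωB97M-V/def2-TZVP//B3LYP-D3(BJ)/def2-SVP raises the barrier, counted from the separated molecules, by 7.1 kcal/mol.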